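Which bonds between labelled atoms are made and which are broken in `C[C:1]1(C)[N:4]=[N:2][C:5](C[N+](=O)[O-])(C[N+](=O)[O-])[S:7]1>>C[C:1](C)=[S+:7][C-:5](C[N+](=O)[O-])C[N+](=O)[O-].[N:4]#[N:2]`, and what barrier does this step carry? The two bonds that break are C1-N4 and N2-C5, and no pair of atoms that is unbonded in the reactant becomes bonded in the products. As drawn, from left to right, this step is a loss of dinitrogen from a 2,5-dihydro-1,3,4-thiadiazole to a reactive thiocarbonyl ylide, which goes on to a thiirane in the Barton-Kellogg olefination.

The reactant `C[C:1]1(C)[N:4]=[N:2][C:5](C[N+](=O)[O-])(C[N+](=O)[O-])[S:7]1` is a neutral five-membered ring whose atoms run in the order C1, N4, N2, C5, S7, with a bond from S7 back to C1. N4 and N2 are the two ring nitrogens, joined to each other by a double bond. N4 has C1 as its other neighbour, and N2 has C5. The sulfur S7 stands between the two ring carbons. C1 bears two methyl groups. C5 bears two nitromethyl groups, each a methylene carbon carrying a nitro group, and each nitro group is drawn with a positive nitrogen and a negative oxygen. Neither ring carbon carries a hydrogen.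

N4 and N2 make up the second product, `[N:4]#[N:2]`, where N4-N2 rises to a triple bond. The other product, `C[C:1](C)=[S+:7][C-:5](C[N+](=O)[O-])C[N+](=O)[O-]`, is an open chain in which C1-S7 rises to a double bond. S7 now bears a formal positive charge. C5 now bears a formal negative charge and has three neighbours: S7 and the two nitromethyl carbons.

The two barriers are taken from the reactant at its lowest located minimum; one level serves throughout, B3LYP-D3(BJ)/def2-SVP, for geometries and harmonic frequencies too; free energies are for an ideal gas at 1 atm, 298.15 K; in this class one molecule passes through the saddle point. To the electronic barrier are added the changes in zero-point energy and thermal enthalpy and the entropy term, which is minus the temperature times the change in entropy. This step shows 25.3 kcal/mol as electronic barrier and 22.6 kcal/mol in free energy, hence a correction of -2.7 kcal/mol. A lone molecule gives up neither its translation nor much of its rotation on the way up, so the entropy term stays small: -0.7 kcal/mol. The class is counted over 36 steps: their median correction is -2.4 kcal/mol, and four in five of them fall between -3.5 kcal/mol and -1.8 kcal/mol; the step told here lies inside that range. Taking 2.4 kcal/mol off the electronic barrier of each of these steps gave the one in free energy to within 1.1 kcal/mol in at least four cases in five: the margin to keep. Checked on this step itself: 22.9 kcal/mol from the rule, 22.6 kcal/mol from the calculation, a distance of 0.3 kcal/mol, inside the margin.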